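`FC(c1cc(c2c(c(=O)[n:9][c:4](s2)[N:7]2[CH2:3][CH2:2][N:1]([N:5](C)[C@@H](C)c3ccc(OC(F)(F)F)cc3)[CH2:8][CH2:6]2)c1)[N+]([O-])=O)(F)F`

I begin with the neighbours of the ring. N1 carries N5, and N5 carries a methyl group and a stereogenic carbon, which holds its own methyl group and a phenyl ring with a trifluoromethoxy group at the para position. N7 carries C4. C4 belongs to a sulfur-containing heterocycle: it binds the ring sulfur and N9, and N9 leads to a carbonyl carbon. That heterocycle is fused to a benzene ring bearing a nitro group and a trifluoromethyl group. I draw it all: `FC(c1cc(c2c(c(=O)[n:9][c:4](s2)[N:7]2[CH2:3][CH2:2][N:1]([N:5](C)[C@@H](C)c3ccc(OC(F)(F)F)cc3)[CH2:8][CH2:6]2)c1)[N+]([O-])=O)(F)F`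

No bond forms or breaks: this is a piperazine ring moving out of its chair.

I walk the moving atoms in order: C8, C6, N7, C3, C2, N1. Each carbon on that walk is a methylene. N1 and N7 face each other across the ring, and each holds one of the large groups.

The neural network potential OrbMol v2 supplied the coordinates and energies.

The drawing leaves me with questions. Where does the arm on N1 stand at the start? What shape does the ring reach? Does N7 stay flat against its heterocycle, or does it pucker? Does N1 keep its pyramid along the way? How is the bond from N7 to C4 turned at the top? What does the climb cost, and what does the way back cost? Does the step carry on to the other chair?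

I take the shape point by point. N5 on N1 is equatorial in the starting chair. A chair stands at the start and a twist-boat at the end. The sum of the three bond angles at N7 moves from about 360° through 360° at the top to about 355°. The angle sum at N1 reads 335° at the top, against about 335° in the chair and about 340° in the twist-boat. Next I look outward from the ring. The tilt about N7-C4, counted from flat, is about 0° at the top.

The potential was fitted to ωB97M-V with def2-TZVPD.

Now I turn to the energies.

The scale is gas-phase electronic energy, from the first minimum.

The climb out of the chair costs a barrier of 5.8 kcal/mol.

The path started from one initial conformer.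

The twist-boat faces a return barrier of 3.9 kcal/mol. The second minimum sits 1.9 kcal/mol above the first.

The step stops short of the opposite chair, which was not calculated.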